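Here on the board stands the step, `[CH:4]#[N+:5][CH2-:3].CCOC(=O)C[C:9]#[CH:7]>>CCOC(=O)C[C:9]1=[CH:7][CH:4]=[N:5][CH2:3]1`, and the bonds we have to make are C4-C7 and C3-C9. Nothing is drawn as breaking. C7-C9, a triple bond in the alkyne, drops to a double bond in the product, and so does C4-N5, a triple bond in the ylide. In the ylide, N5 carries the positive formal charge and C3 the negative one; the product carries neither. C9 holds the side chain with the ethyl ester group, and C7 and C4 each hold one hydrogen. Walk round the new bonds and we have a five-membered ring in the product: C9, C7, C4, N5, C3.

As drawn, from left to right, this step is a 1,3-dipolar cycloaddition of a nitrile ylide to an alkyne.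

What is open? How high is the saddle point on the way to that ring, how much energy does the whole step release, and how far do those two numbers differ from one level of theory to another?

We work with one set of geometries: the saddle point and the minima on both sides were optimised at B3LYP-D3(BJ)/def2-SVP, and every other level is a single point on those structures. Before we write any energy down, here the level is B3LYP-D3(BJ)/def2-SVP in the gas phase, energies are told in electronic energy and a barrier is measured from the separated molecules, save where something else is named.

The saddle point costs us a barrier that comes to 5.7 kcal/mol in electronic energy above the separated molecules at B3LYP-D3(BJ)/def2-SVP in the gas phase. The whole step comes out with a reaction energy that comes to -95.0 kcal/mol in electronic energy between the separate, relaxed molecules of the two sides at B3LYP-D3(BJ)/def2-SVP in the gas phase.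

Now we keep the structures and take the single points, one level after another, each on its own line of the board.

The opening line carries a barrier that comes to 10.0 kcal/mol in electronic energy above the separated molecules at B3LYP/6-31G(d)//B3LYP-D3(BJ)/def2-SVP in the gas phase. For the whole step we write a reaction energy that comes to -93.3 kcal/mol in electronic energy between the separate, relaxed molecules of the two sides at B3LYP/6-31G(d)//B3LYP-D3(BJ)/def2-SVP in the gas phase beside it. Going from B3LYP-D3(BJ)/def2-SVP to B3LYP/6-31G(d)//B3LYP-D3(BJ)/def2-SVP, in electronic energy in the gas phase, raises the barrier, counted from the separated molecules, by 4.3 kcal/mol.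

Next on the board comes a barrier that comes to 4.9 kcal/mol in electronic energy above the separated molecules at PBE0-D3(BJ)/def2-SVP//B3LYP-D3(BJ)/def2-SVP in the gas phase. Beside it goes a reaction energy that comes to -105.8 kcal/mol in electronic energy between the separate, relaxed molecules of the two sides at PBE0-D3(BJ)/def2-SVP//B3LYP-D3(BJ)/def2-SVP in the gas phase. Going from B3LYP-D3(BJ)/def2-SVP to PBE0-D3(BJ)/def2-SVP//B3LYP-D3(BJ)/def2-SVP, in electronic energy in the gas phase, moves the barrier, counted from the separated molecules, by 0.8 kcal/mol: the two values count as about the same.

The final line carries a barrier that comes to 9.9 kcal/mol in electronic energy above the separated molecules at ωB97X-D/def2-TZVP//B3LYP-D3(BJ)/def2-SVP in the gas phase. Its partner for the whole step is a reaction energy that comes to -96.9 kcal/mol in electronic energy between the separate, relaxed molecules of the two sides at ωB97X-D/def2-TZVP//B3LYP-D3(BJ)/def2-SVP in the gas phase. Going from B3LYP-D3(BJ)/def2-SVP to ωB97X-D/def2-TZVP//B3LYP-D3(BJ)/def2-SVP, in electronic energy in the gas phase, raises the barrier, counted from the separated molecules, by 4.2 kcal/mol.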